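Question: follow the step `C[C:7](C)=[S+:9][O-:8].C[C:2]#[C:1]c1cccc(F)c1>>C[C:7]1(C)[S:9][O:8][C:2](C)=[C:1]1c1cccc(F)c1` along its path, and state where the transition state lies and how high the barrier is.

Answer: start from the groups on the reacting atoms. C7 carries two methyl groups and a double bond to S9. S9 carries the formal positive charge and is bonded to O8, which carries the formal negative charge. The chain of C7, S9 and O8 therefore has C7 and O8 as its two ends. In the other partner, C1 and C2 are joined by a triple bond: C1 carries an aryl ring with a fluorine meta to C1, and C2 carries a methyl group. As drawn, from left to right, this step is a 1,3-dipolar cycloaddition of a sulfine (a thiocarbonyl oxide) to an alkyne.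

Two bonds form as drawn: C7-C1 and O8-C2. C7 is joined to the carbon that bears the aryl ring, and O8 to the carbon that bears the methyl group. The product is a five-membered ring. C7-S9, drawn double in the reactant, drops to a single bond. C1-C2 is drawn triple on one side and double on the other. Neither S9 nor O8 bears a formal charge in the product as drawn. C7 keeps both methyl groups, C1 its aryl ring and C2 its methyl group.

The structures settle which atoms end up joined. The position of the transition state and the height of the barrier stay open, and for those the calculation is needed. What follows is electronic energy at B3LYP-D3(BJ)/def2-SVP in the gas phase wherever nothing else is named, with each barrier counted from the complex of the two partners. Bond orders are Wiberg bond orders in the IAO basis.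

The atoms to watch along the path are C7 and C1 on one side, O8 and C2 on the other. In the calculation, at 25% of the stretch of the path in which the bonds change the electronic energy at B3LYP-D3(BJ)/def2-SVP in the gas phase is 21.5 kcal/mol above the complex of the two partners, with C7-C1 at 2.53 Å (bond order 0.15), O8-C2 at 2.14 Å (0.22).

Where does the transition state lie on this path? The transition state comes at 37% of the stretch of the path in which the bonds change. Judged by how far the bond changes have come, the transition state is early.

How high does it stand? The climb comes out as a 23.5 kcal/mol barrier in electronic energy above the complex of the two partners at B3LYP-D3(BJ)/def2-SVP in the gas phase. Beside that figure stands a 30.8 kcal/mol barrier in electronic energy above the complex of the two partners at ωB97M-V/def2-TZVP//B3LYP-D3(BJ)/def2-SVP in the gas phase. The path has a single stage.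

Turn then to C7-C1 and O8-C2 on the other side of the transition state. On the computed path, at 97% of the stretch of the path in which the bonds change the electronic energy at B3LYP-D3(BJ)/def2-SVP in the gas phase is 25.1 kcal/mol below the complex of the two partners, with C7-C1 at 1.65 Å (bond order 0.91), O8-C2 at 1.39 Å (1.01).

At 97% of that stretch the path is not yet at its end: the energy there lies 19.7 kcal/mol above the minimum at the product end of the path. The calculation gives a reaction energy in electronic energy between the minima at the two ends of the path at B3LYP-D3(BJ)/def2-SVP in the gas phase that comes to -44.8 kcal/mol. Oxidised sulfur needs a larger basis than def2-SVP. B3LYP-D3(BJ)/def2-SVP puts this step's reaction energy too low: on the same geometries ωB97M-V/def2-TZVP gives -38.6 kcal/mol.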